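How high is the barrier of this step, and what margin belongs on an estimate for a further step of its class? In `O=C(C1CC[C:2](=[O+:6][O-:5])[CH2:1]C1)C(F)(F)F` a six-membered carbon ring carries the carbonyl oxide unit at C2: C2 is double-bonded to O6, which has a formal positive charge, and O6 is singly bonded to the end oxygen O5, which has a formal negative charge. C2 bears no hydrogen. Its two ring neighbours are methylene carbons, and one of them, C1, holds H1 and a second hydrogen. The trifluoroacetyl group stands on the ring carbon three bonds from C2 along either arm of the ring; the carbonyl carbon of that group is bonded to the ring and to a trifluoromethyl group. The other side of the reaction is `O=C([C@@H]1CC[C:2]([O:6][OH:5])=[CH:1]C1)C(F)(F)F`. The step drawn here, read from left to right, is a 1,4-shift of a hydrogen from the syn alkyl group of a carbonyl oxide to its end oxygen. The H1-C1 bond breaks and H1-O5 forms. C1-C2 rises to a double bond and C2-O6 drops to a single bond. The product is a cyclohexene: C2 now bears a hydroperoxy group with the former H1 on O5, C1 bears one hydrogen, and O5 and O6 have no formal charge. The two barriers are taken from the reactant at its lowest located minimum; one level serves throughout, B3LYP-D3(BJ)/def2-SVP, for geometries and harmonic frequencies too; free energies are for an ideal gas at 1 atm, 298.15 K; in this class one molecule passes through the saddle point. To the electronic barrier are added the changes in zero-point energy and thermal enthalpy and the entropy term, which is minus the temperature times the change in entropy. A correction of -1.9 kcal/mol leads from this step's barrier of 14.8 kcal/mol in electronic energy to 12.9 kcal/mol in free energy. Over 63 counted steps of the class: a median correction of -2.4 kcal/mol, -3.4 kcal/mol to -2.0 kcal/mol for four in five; this step's correction lies over that range. Once 2.4 kcal/mol was taken off, the electronic barrier came within the margin, 1.0 kcal/mol, of the barrier in free energy in at least four of five counted steps; estimate a further step likewise. 14.8 kcal/mol less 2.4 kcal/mol leaves 12.4 kcal/mol; computed: 12.9 kcal/mol; the gap, 0.5 kcal/mol, lies inside the margin; the margin is the longer of that range's two sides from the median, so a step beyond the end nearer the median can still lie inside it.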